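`CO[C:3]1=[C:6](OC)[C@@H:8](c2ccco2)[C:5]1=O`

The bond to be broken is C5-C8, and no two atoms that stand apart in the reactant are joined: `CO[C:3]1=[C:6](OC)[C@@H:8](c2ccco2)[C:5]1=O>>CO[C:3](/[C:6](OC)=[CH:8]\c1ccco1)=[C:5]=O`. As drawn, from left to right, this step is an electrocyclic ring opening of a cyclobutenone to a vinylketene. The reactant `CO[C:3]1=[C:6](OC)[C@@H:8](c2ccco2)[C:5]1=O` is a four-membered carbocycle with one ring double bond and one ring carbonyl group. C3 and C6 are the doubly bonded ring carbons, and each bears a methoxy group. C5 is the carbonyl carbon, singly bonded to C3 and C8. C8 is a stereocentre: besides C5 and C6 it bears one hydrogen and a furan ring, attached through the ring carbon next to the furan oxygen. The product `CO[C:3](=[C:5]=O)/[C:6](=[CH:8]\c1ccco1)OC` is an open-chain ketene with an alkene next to it. C5-C3 rises to a double bond, which gives C5 two double bonds, one to C3 and one to its oxygen. C6-C8 rises to a double bond, and C3-C6 drops to a single bond. C8 is no longer a stereocentre, and the drawn alkene places the furan ring cis to C3 and trans to the methoxy group on C6. The two levels differ in how the energy is computed, not in the structures: the geometries are those of B3LYP-D3(BJ)/def2-SVP; reaction energies are differences between the minima at the two ends of the path; all energies are electronic energies in the gas phase. From B3LYP-D3(BJ)/def2-SVP to ωB97M-V/def2-TZVP this step's reaction energy goes from 14.5 kcal/mol to 18.4 kcal/mol: a shift of +3.9 kcal/mol. In this class, with 127 steps counted, shifts run from +1.9 kcal/mol to +5.0 kcal/mol in eight cases of ten, with a median of +3.3 kcal/mol; this step, one of those counted, lies inside that span. On a further step of the class, the estimate of the reaction energy at ωB97M-V/def2-TZVP is the value at B3LYP-D3(BJ)/def2-SVP plus 3.3 kcal/mol, allowing 1.7 kcal/mol (how far that span reaches from its median); such a margin covers the move from one level to the other and says nothing of the error left at the second. Applied to this step, the rule turns 14.5 kcal/mol into 17.8 kcal/mol (plus 3.3 kcal/mol); at ωB97M-V/def2-TZVP the calculation gives 18.4 kcal/mol; the two values lie 0.6 kcal/mol apart, inside the margin.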